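Begin at the reactant end of the path, before any bond has started to change. The step as drawn is `COc1ccc([C:9]2=[C:3](C)[C:7](=O)[C:4](=[O:5])[N:6]2C)cc1>>COc1ccc(/[C:9]([C:3](C)=[C:7]=O)=[N:6]\C)cc1.[C-:4]#[O+:5]`. As drawn, from left to right, this step is a loss of carbon monoxide from a pyrrole-2,3-dione to an imidoylketene.

What do you have in front of you at that end? The reactant is a single molecule built on a ring of five atoms: C9, C3, C7, C4 and N6, in that order, with N6 bonded back to C9. Go round it atom by atom. C9 carries a phenyl ring, and that phenyl ring has a methoxy group para to C9. C9 is joined to C3 by the one carbon-carbon double bond of the ring. C3 carries a methyl group. C7 is a ketone carbon with its own oxygen. C4 is a second carbonyl carbon, with O5 as its oxygen, and it stands between C7 and N6. The two carbonyl groups are therefore neighbours. N6 carries a methyl group as well.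

And what stands at the other end? There are two molecules: carbon monoxide, made of C4 and O5 and nothing else, and an open chain that holds all the remaining atoms.

Which bonds have to go? Two bonds break: N6-C4 breaks and C4-C7 breaks. These are the two bonds that tie C4 into the ring. No new bond forms between atoms that were apart in the reactant. What does the rest of the molecule do with its electrons? The answer lies in four changes of bond order. N6-C9 rises to a double bond, and N6, with its methyl group, becomes an imine nitrogen. C7-C3 rises to a double bond, and C7, with its oxygen, becomes the central carbon of the ketene unit. C3-C9 drops to a single bond, and it links C3, with its methyl group, to the imine carbon C9, which keeps the methoxyphenyl group. C4-O5, a double bond as drawn in the reactant, ends as the triple bond of carbon monoxide.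

Count the atoms again and you find that each of the five ring atoms has a bond that changes. The phenyl ring on C9, the methyl groups on C3 and N6 and the oxygen on C7 stay attached where they were.

At B3LYP-D3(BJ)/def2-SVP in the gas phase: electronic energies, counted from the minimum at the reactant end of the path; a bond's progress is the share made of its change in Wiberg bond order between the path's two ends. 51.3 kcal/mol up to the saddle point, +42.7 kcal/mol from end to end of the path. At the saddle point N6-C4 measures 2.11 Å (bond order 0.31) and C4-C7 measures 2.30 Å (bond order 0.22). On the mean the two breaking bonds have come 75% of their way at the saddle point; the 49 steps of its class computed alike show a median of 75%, eight of ten between 71% and 78%: this step lies inside that span. Cut in two at their median reaction energy, +39.7 kcal/mol, these steps part so: the less uphill half has its saddle points at a median of 73%, the other half at 75%: in this class the bonds have come less far at the saddle points of the less uphill steps; this step is of the more uphill half. Three classes, computed alike and ordered by their median reaction energies, each with that median and, behind it, the median of how far the bonds have come at its saddle points: a 1,3-dipolar cycloaddition of a nitrile oxide to an alkyne, 118 steps: -76.2 kcal/mol, 18%; a transfer of two hydrogens from formic acid to an imine, drawn as one step, 37 steps: -17.3 kcal/mol, 50%; this step's class, 49 steps: +39.7 kcal/mol, 75%. Within 4 points of the median of this step's class: there lie eight of ten or more of its steps, and so much a next step of the class has to allow for; less far the less uphill that next step is. With the geometries unchanged, a better level, ωB97M-V/def2-TZVP, gives this step a reaction energy of +33.4 kcal/mol. At ωB97M-V/def2-TZVP the median reaction energy for this step's class would be about +31 kcal/mol in place of +39.7 kcal/mol.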